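As drawn, the reactants `[CH2:3]=[C:7](C)[O:9][CH2:1]/[CH:6]=[CH:8]/C` and `[CH2:3]=[C:7](C)[O:9][CH2:1]/[CH:6]=[CH:8]/Cl` share one framework and differ in one group. Each has a methyl group and a methylene end C3 on C7, and O9 links C7 to C1. From C1 the chain runs through C6 to C8, with a double bond between C6 and C8. The group that varies sits on C8 itself: a methyl group in the methyl member, a chlorine atom in the chloro member. C8 is a reacting atom, the carbon at which C3-C8 forms. In the same step O9-C1 breaks. C7-O9 rises to a double bond, C1-C6 rises to a double bond, and C3-C7 and C6-C8 each drop to a single bond. The products are the ketones `C=C[C@H](C)CC(C)=O` and `C=C[C@@H](Cl)CC(C)=O`. The structures alone do not show what the one group does to the barrier.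

The forecaster reasoned that C3 would attack as the nucleophilic partner and that C8 would receive it as the electrophilic one. Chlorine on C8 was expected to withdraw electron density and to lower the empty orbital of the alkene, which should make C8 a better acceptor. The forecaster thought that its lone pairs could also soften any positive charge on the allyl fragment. The forecaster argued that a methyl group would do the opposite as a weak donor, and that it would stand in the way at the site of the new bond. The forecaster judged that effects in the reactants would be small and that the transition state would decide. The forecaster concluded that the chloro member would have the lower barrier, and that the gap could be given as a figure.

Energies are given in electronic energy at ωB97M-V/def2-TZVP//B3LYP-D3(BJ)/def2-SVP in the gas phase, unless something else is named, and a barrier is counted from the reactant at its lowest located minimum. As to the order of the two members, the blind forecast that the chloro member would have the lower barrier does not hold: the barrier in electronic energy above the reactant at its lowest located minimum at ωB97M-V/def2-TZVP//B3LYP-D3(BJ)/def2-SVP in the gas phase for the chloro member, 33.8 kcal/mol, is higher than that for the methyl member, 32.5 kcal/mol. The barrier in electronic energy above the reactant at its lowest located minimum at ωB97M-V/def2-TZVP//B3LYP-D3(BJ)/def2-SVP in the gas phase of the methyl member lies 1.3 kcal/mol below that of the chloro member. The blind forecast of 2.0 kcal/mol for the gap by which the chloro member would lie below the other, both barriers taken in electronic energy above the reactant at its lowest located minimum at ωB97M-V/def2-TZVP//B3LYP-D3(BJ)/def2-SVP in the gas phase, came out 3.3 kcal/mol too large.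

In both members the reacting atoms form a ring of six atoms at the transition state, in the chair shape. By bond order is meant the Wiberg bond order in the IAO basis, at B3LYP-D3(BJ)/def2-SVP. The group stands on C8, and the bond to ask about there is C3-C8, with O9-C1 beside it. At the transition state of the methyl member, C3-C8 is less advanced than O9-C1. O9-C1 is further along than C3-C8 at the transition state of the chloro member. Set side by side, the two members are about the same in the mean share of their change in bond order that the two forming and breaking bonds have made, the share of its change in bond order that C3-C8 has made, the share of its change in bond order that O9-C1 has made and the synchronicity, all at the transition state. The transition state is central in both members.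

At the end of the step, the reaction energy in electronic energy between the separate, relaxed molecules of the two sides at ωB97M-V/def2-TZVP//B3LYP-D3(BJ)/def2-SVP in the gas phase for the chloro member, -20.1 kcal/mol, is lower than that for the methyl member, -18.2 kcal/mol. For the same two transition states, the barrier in electronic energy above the reactant at its lowest located minimum at B3LYP-D3(BJ)/def2-SVP in the gas phase for the chloro member, 28.5 kcal/mol, and that for the methyl member, 27.7 kcal/mol, are about the same.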